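`CC[C:6]#[C:3][CH2:1][O:7][S:8]CC`

How does S8 end up bonded to C6, and how high is the climb on the way?

Start with the bonds that have to be made and broken in `CC[C:6]#[C:3][CH2:1][O:7][S:8]CC>>CC[C:6](=[C:3]=[CH2:1])[S@@:8](CC)=[O:7]`: C6-S8 forms and C1-O7 breaks.

The step drawn here, read from left to right, is a [2,3]-sigmatropic rearrangement of a propargylic sulfenate to an allenyl sulfoxide.

Let us read the left side slowly, atom by atom. C1 is a methylene carbon bound to O7, O7 is bound to S8, and S8 carries an ethyl group. C1 is also bound to C3, and C3 is joined by a triple bond to C6, which carries the other ethyl group.

Now read the right side the same way. S8 is bound to C6, it keeps its ethyl group, and it is joined to O7 by a double bond. C6, C3 and C1 now form a chain of three carbons with two double bonds, and C1 is a methylene end with no bond to oxygen. Count the neighbours of O7 as a check: on the left it has C1 and S8, and on the right it has S8 alone.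

The remaining bonds follow from the drawing. C6-C3 drops to a double bond, C3-C1 rises to a double bond, and O7-S8 rises to a double bond. At the transition state the reacting atoms C1, C3, C6, S8 and O7 form a ring of five atoms.

Two conventions come in here, and they hold for everything that comes next. Energies are given in electronic energy at B3LYP-D3(BJ)/def2-SVP in the gas phase, unless something else is named, and a barrier is counted from the minimum at the reactant end of the path. Also, bond orders are Wiberg bond orders in the IAO basis.

Along the path the bonds change in one stage.

Where does the transition state lie? The transition state lies at 47% of the stretch of the path in which the bonds change.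

Take C6-S8 and C1-O7 at that spot: 47% into the stretch of the path in which the bonds change, the electronic energy at B3LYP-D3(BJ)/def2-SVP in the gas phase stands at 22.8 kcal/mol above the minimum at the reactant end of the path; C6-S8 is 2.31 Å long (bond order 0.39), C1-O7 is 1.97 Å long (0.42).

How high is the climb to the transition state? The calculation gives a barrier in electronic energy above the minimum at the reactant end of the path at B3LYP-D3(BJ)/def2-SVP in the gas phase that comes to 22.8 kcal/mol, and right beside it stands a barrier in electronic energy above the minimum at the reactant end of the path at ωB97M-V/def2-TZVP//B3LYP-D3(BJ)/def2-SVP in the gas phase that comes to 23.9 kcal/mol.

How far have the forming and breaking bonds changed at the transition state? The two forming and breaking bonds have made 53% of their change in bond order at the transition state, on average: by that measure (under 40% early, over 60% late) it is central; where it lies on the way, in per cent of the stretch, is another measure.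

Keep your eye on C6-S8 and C1-O7 once more: 74% into the stretch of the path in which the bonds change, the electronic energy at B3LYP-D3(BJ)/def2-SVP in the gas phase stands at 17.5 kcal/mol above the minimum at the reactant end of the path; C6-S8 is 2.02 Å long (bond order 0.65), C1-O7 is 2.40 Å long (0.13).

At 74% of that stretch the path is not yet at its end: the energy there lies 9.1 kcal/mol above the minimum at the product end of the path. The step comes with a reaction energy of 8.4 kcal/mol in electronic energy between the minima at the two ends of the path at B3LYP-D3(BJ)/def2-SVP in the gas phase. Oxidised sulfur needs a larger basis than def2-SVP. With the geometries unchanged, a better level, ωB97M-V/def2-TZVP, gives this step a reaction energy of -0.5 kcal/mol. By experiment this kind of rearrangement runs downhill, even where a calculation makes it uphill: in solution, propargylic sulfenates as a rule turn wholly into the allenyl sulfoxides.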